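Look at the board with me and read this step from left to right: `Cc1cc[c:1](-[c:5]2[n:6][o:8][c:9](=O)[o:7]2)o1>>Cc1cc[c:1]([N:6]=[C:5]=[O:7])o1.O=[C:9]=[O:8]`.

The forecaster reasoned that the nitrogen-oxygen bond would be the weakest link in the ring. As drawn, from left to right, this step is a loss of carbon dioxide from a dioxazolone to an isocyanate (the Lossen type).

Now read the drawing yourself. On the left, a furan ring with a methyl group is joined through C1 to C5 of a five-membered ring, and that ring holds C5, N6, O8, C9 and O7. C9 also carries a carbonyl oxygen. On the right, C1 is bonded to N6, N6 to C5 and C5 to O7, and C9 has left with O8 as carbon dioxide. So C1-C5, N6-O8 and C9-O7 break, and C1-N6 forms.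

What did the forecaster make of these bonds? It pictured the furan group sliding across from C5 to N6 in the same motion that releases carbon dioxide. The forecaster expected N6-O8 to be well stretched at the saddle point, while the migration would lag. The forecaster argued that C1 could donate into the electron-deficient nitrogen. It reasoned that C1-C5 would therefore stay only moderately elongated.

And the look of the transition state as a whole? The forecaster reasoned that loss of carbon dioxide would give a large driving force, so the transition state should not be late. The forecaster concluded that it would be central overall, with nitrogen-oxygen cleavage advanced and migration only beginning.

How high should the climb be? The forecaster assumed that rupturing this kind of ring would demand a barrier in a customary range. It reasoned that the good migrating group would put this case near the lower end of that range.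

Now turn to the calculation and begin with N6-O8. The optimised structures give an N6-O8 distance of 1.41 Å at the reactant end of the path and an N6-O8 distance of 1.95 Å at the transition state. The forecast of 1.95 Å for N6-O8 is exactly the calculated value and counts as a hit.

Next comes the link between the furan and the ring. Here you find a C1-C5 distance of 1.44 Å at the reactant end of the path and a C1-C5 distance of 1.49 Å at the transition state. The forecast of 1.68 Å for C1-C5 is 0.19 Å longer than the calculated value.

What about the other two bonds? The ring's carbon-oxygen bond comes with a C9-O7 distance of 1.38 Å at the reactant end of the path and a C9-O7 distance of 1.97 Å at the transition state. The forming bond shows a C1-N6 distance of 2.08 Å and a C1-N6 distance of 1.36 Å at the product end of the path.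

Which bonds carry the motion across the top? The saddle point has a single imaginary frequency of 458i cm-1. In that motion, of the stretching of the four forming and breaking bonds in the imaginary mode, N6-O8 makes up 42%, and of the stretching of the four forming and breaking bonds in the imaginary mode, C1-C5 makes up 0%.

Charges are IAO charges and bond orders are Wiberg bond orders in the IAO basis, at B3LYP-D3(BJ)/def2-SVP. Take the two ring bonds: N6-O8 has made 65% of its change in bond order at the transition state, and C9-O7 has made 70% of its change in bond order. Now the two bonds at C1: C1-N6 has made 19% of its change in bond order, and C1-C5 has made 18% of its change in bond order. On the bond orders themselves, the bond order of C1-C5 at the transition state, 0.90, is larger than that of N6-O8, 0.35.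

Where does that leave the saddle point as a whole? The four forming and breaking bonds have made 43% of their change in bond order on average at the transition state. The blind forecast that the transition state would be central holds: the saddle point is central. The path has a single stage.

Look at the oxygens next. The ring gives you O8 with a charge of -0.21 e at the reactant end of the path and O8 with a charge of -0.33 e at the transition state. Beside it you have O7 with a charge of -0.29 e at the reactant end of the path and O7 with a charge of -0.44 e at the transition state.

That leaves the energy. Unless something else is named, an energy here is an enthalpy at ωB97M-V/def2-TZVP on geometries from B3LYP-D3(BJ)/def2-SVP in the gas phase, and a barrier is counted from the minimum at the reactant end of the path. For the whole step, the calculation gives a reaction energy in enthalpy between the minima at the two ends of the path at ωB97M-V/def2-TZVP//B3LYP-D3(BJ)/def2-SVP in the gas phase that comes to -42.6 kcal/mol.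

Now the barrier itself. Keeping the structures of the saddle point and of the minima on both sides as B3LYP-D3(BJ)/def2-SVP gave them, the barrier in enthalpy above the minimum at the reactant end of the path in the gas phase is 36.7 kcal/mol at B3LYP-D3(BJ)/def2-SVP, 42.3 kcal/mol at M06-2X/6-311+G(d,p), 38.5 kcal/mol at ωB97X-D/6-311+G(d,p), 41.2 kcal/mol at ωB97X-D/def2-TZVP and 40.3 kcal/mol at ωB97M-V/def2-TZVP. The blind forecast of 31.0 kcal/mol for the barrier in enthalpy above the minimum at the reactant end of the path at ωB97M-V/def2-TZVP//B3LYP-D3(BJ)/def2-SVP in the gas phase lies 9.3 kcal/mol under the calculated value.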